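The azomethine imine `COC(=O)[N-:2][N+:6](C)=[CH2:4]` has a chain of three atoms, N2, N6 and C4. N2 carries the formal negative charge and an ester group, bonded through its carbonyl carbon. N6, the middle atom, carries the formal positive charge and a methyl group, and it is double-bonded to C4. C4 is a methylene end with two hydrogens. The alkene `CC(=O)[C:3](C)=[CH2:8]` brings the two carbon atoms C3 and C8. C3 holds a methyl group and an acetyl group, whose carbonyl carbon is bonded directly to C3. C8 is a methylene end. Written as one reaction, this is `COC(=O)[N-:2][N+:6](C)=[CH2:4].CC(=O)[C:3](C)=[CH2:8]>>COC(=O)[N:2]1[N:6](C)[CH2:4][C@:3](C)(C(C)=O)[CH2:8]1`. The step drawn here, read from left to right, is a 1,3-dipolar cycloaddition of an azomethine imine to an alkene.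

Comparing the two sides of the arrow, two bonds form. The new bond C4-C3 joins the methylene end of the azomethine imine to the alkene carbon with the acetyl group, and the new bond N2-C8 joins the nitrogen with the ester group to the methylene end of the alkene. C4-N6 drops to a single bond, and C3-C8 drops to a single bond. The product holds a five-membered ring of two neighbouring nitrogen atoms and three carbon atoms. In the product C3 is bonded to four carbon atoms, and neither nitrogen carries a formal charge. The transition state in the calculation has the exo, s-trans shape, with the acetyl group as the reference group on the alkene.

Two conventions apply to the path. The setting, unless another is named: electronic energy, B3LYP-D3(BJ)/def2-SVP, the gas phase; a barrier is measured from the complex of the two partners. By bond order is meant the Wiberg bond order in the IAO basis.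

Where on the path does the transition state lie? The transition state comes at 46% of the stretch of the path in which the bonds change. The atoms to look at there are C4 with C3, and N2 with C8. 46% into the stretch of the path in which the bonds change, the electronic energy at B3LYP-D3(BJ)/def2-SVP in the gas phase stands at 12.8 kcal/mol above the complex of the two partners; C4-C3 is 2.25 Å long (bond order 0.33), N2-C8 is 2.17 Å long (0.35). How high is the climb to that point? The calculation gives a barrier of 12.8 kcal/mol at B3LYP-D3(BJ)/def2-SVP in the gas phase, in electronic energy, above the complex of the two partners. Beside it stands a barrier of 15.3 kcal/mol at ωB97M-V/def2-TZVP//B3LYP-D3(BJ)/def2-SVP in the gas phase, in electronic energy, above the complex of the two partners.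

How far have the two forming bonds come there? At the transition state the two forming bonds stand, on average, at 35% of their change in bond order; under 40% counts as early and over 60% as late, so it is early; the per cent of the stretch measures something else, the place on the way. Do C4-C3 and N2-C8 change together or one after the other? Along the path C4-C3 and N2-C8 change together. C4-C3 has made half of its change by 56% of the stretch of the path in which the bonds change, and N2-C8 has made half of its change by 56% of that stretch. Along the path the bonds change in one stage.

The pairs to look at next are again C4 with C3 and N2 with C8. 100% into the stretch of the path in which the bonds change, the electronic energy at B3LYP-D3(BJ)/def2-SVP in the gas phase stands at 21.2 kcal/mol below the complex of the two partners; C4-C3 is 1.60 Å long (bond order 0.92), N2-C8 is 1.54 Å long (0.93). The point at 100% of that stretch is not the path's end: its energy stands 11.5 kcal/mol above the minimum at the product end of the path. In the calculation, the step has a -32.7 kcal/mol reaction energy at B3LYP-D3(BJ)/def2-SVP in the gas phase, in electronic energy, between the minima at the two ends of the path.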